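On seeing `CC1(C)[CH2:1][C:5]1(N)[O:6][C:2](=O)O` beside `CC(C)([CH2:1][C:2](=O)O)[C:5](N)=[O:6]`, the forecaster thought of an acid carbon that migrates from oxygen to carbon while the small ring opens. The drawn structures say what has to happen. In the reactant C1 is a methylene member of a three-membered ring. C5 is a second member of that ring and carries both the amino group and O6. O6 in turn holds C2, the carbon of the carbonic acid unit. In the product the ring is gone. C5-C1 breaks, C2-O6 breaks, and C1-C2 forms, so that C2 ends as the carbon of a carboxylic acid group on the methylene carbon. C5-O6 rises to a double bond, and with the amino group still on C5 the product carries a primary amide. The carbon with the two methyl groups is bonded to C1 and to C5 on both sides of the arrow and takes no part in the change.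

The forecaster reasoned that the amino group would help C5 to let go of C1 while O6 takes on double-bond character. It reasoned that C1 should become carbanion-like as its ring bond stretches, and that C2 would receive it as an electrophilic carbon. To the forecaster a migration through four centres with a ring opening in the same step was geometrically constrained, and it expected the breaking of two sigma bonds to be costly. It thought that the opening of the small ring and the making of the amide would take something off that cost. On the look of the saddle point, the forecaster argued that the energy released should keep the transition state from being late, and that three coupled bond changes would put it near the middle. The new carbon-carbon contact was expected to be still long there, and the carbon-oxygen bond to the migrating carbon was expected to be already clearly stretched.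

The geometry comes first. In the optimised saddle point the reacting atoms C1, C5, O6 and C2 form a ring of four atoms. The new bond starts from there and ends at a C1-C2 distance of 1.51 Å at the product end of the path. At the saddle point itself the calculation finds a C1-C2 distance of 2.13 Å at the transition state. For this contact, the forecast of 2.15 Å for C1-C2 is 0.02 Å longer than the calculated value and counts as a hit. The bond from the migrating carbon to oxygen begins with a C2-O6 distance of 1.33 Å at the reactant end of the path, and the saddle point has a C2-O6 distance of 1.48 Å at the transition state. The forecast of 1.85 Å for C2-O6 is 0.37 Å longer than the calculated value. The ring bond, for which the reactant minimum shows a C5-C1 distance of 1.50 Å at the reactant end of the path, reaches a C5-C1 distance of 2.00 Å at the transition state.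

How far each bond has come is a matter of bond orders; bond orders are Wiberg bond orders in the IAO basis and charges are IAO charges, at B3LYP-D3(BJ)/def2-SVP. On that scale C5-C1 has made 68% of its change in bond order at the transition state, while C1-C2 has made 37% of its change in bond order. For the third bond, C2-O6 has made 31% of its change in bond order. Across the set, the three forming and breaking bonds have made 45% of their change in bond order on average. As to where the saddle point lies between the two minima, the blind forecast that the transition state would be central holds: the transition state is central.

The height of the saddle point is the remaining question. Throughout, energies are given in electronic energy at ωB97M-V/def2-TZVP//B3LYP-D3(BJ)/def2-SVP in the gas phase, unless something else is named, and a barrier is counted from the minimum at the reactant end of the path. The step ends with a -28.7 kcal/mol reaction energy in electronic energy between the minima at the two ends of the path at ωB97M-V/def2-TZVP//B3LYP-D3(BJ)/def2-SVP in the gas phase. Two other functionals were applied to the same geometries, and the first of them yields a barrier of 54.8 kcal/mol in electronic energy above the minimum at the reactant end of the path at B3LYP-D3(BJ)/def2-SVP in the gas phase. The second yields a barrier of 57.8 kcal/mol in electronic energy above the minimum at the reactant end of the path at M06-2X/def2-TZVP//B3LYP-D3(BJ)/def2-SVP in the gas phase. The reference functional assigns the step a barrier of 56.0 kcal/mol in electronic energy above the minimum at the reactant end of the path at ωB97M-V/def2-TZVP//B3LYP-D3(BJ)/def2-SVP in the gas phase. Concerning this height, the blind forecast of 38.0 kcal/mol for the barrier in electronic energy above the minimum at the reactant end of the path at ωB97M-V/def2-TZVP//B3LYP-D3(BJ)/def2-SVP in the gas phase lies 18.0 kcal/mol under the calculated value.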